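The question is which way round `[N-:2]=[N+:3]=[O:9]` adds across the carbon-carbon double bond of `COC(OC)[C:6](C)=[CH2:4]`, and what separates the two transition states.

Both paths start from these same two molecules, and on both a ring of five atoms closes; what differs is which end of the double bond takes which end of the three-atom molecule. C6 is the substituted carbon: it carries a methyl group and a dimethoxymethyl group. C4 is the methylene end, with two hydrogens. In the three-atom molecule N3 stands in the middle, with N2 at one end and O9 at the other.

On the substituted carbon at nitrogen path, `[N-:2]=[N+:3]=[O:9].COC(OC)[C:6](C)=[CH2:4]>>COC(OC)[C@:6]1(C)[N:2]=[N:3][O:9][CH2:4]1`, O9-C4 forms and N2-C6 forms. On the substituted carbon at oxygen path, `[N-:2]=[N+:3]=[O:9].COC(OC)[C:6](C)=[CH2:4]>>COC(OC)[C@:6]1(C)[O:9][N:3]=[N:2][CH2:4]1`, the pairs swap: O9-C6 forms and N2-C4 forms. On either path O9-N3 drops to a single bond, and C4-C6 drops to a single bond. No bond breaks outright on either path as drawn. In one product the substituted carbon C6 is attached to a ring nitrogen and the methylene C4 to the ring oxygen; in the other C6 is attached to the ring oxygen and C4 to a ring nitrogen. Either way C6 ends up bonded to four heavy atoms, and C4 stays a methylene group, now in the ring.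

Three questions stay open. How far have the new bonds come at each transition state? How high is each barrier? What differs between the two transition states?

To read progress, a convention is needed: by bond order is meant the Wiberg bond order in the IAO basis, by charge the IAO charge, at B3LYP-D3(BJ)/def2-SVP. Take the path that joins N2 to C6: O9-C4 has covered 38% of the way to its product bond order at the transition state of the substituted carbon at nitrogen path, and N2-C6 has covered 43% of the way to its product bond order. Now the swapped orientation, with O9 on C6: O9-C6 has covered 33% of the way to its product bond order at the transition state of the substituted carbon at oxygen path, and N2-C4 has covered 46% of the way to its product bond order.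

Next come the heights of the two barriers. Unless the sentence names something else, read every energy as electronic energy at ωB97M-V/def2-TZVP on geometries from B3LYP-D3(BJ)/def2-SVP in the gas phase and every barrier as measured from the separated molecules. In the calculation, going from the substituted carbon at oxygen path to the substituted carbon at nitrogen path raises the barrier in electronic energy above the separated molecules at ωB97M-V/def2-TZVP//B3LYP-D3(BJ)/def2-SVP in the gas phase by 1.2 kcal/mol, from 27.0 kcal/mol to 28.2 kcal/mol. The substituted carbon at oxygen path is favoured over the substituted carbon at nitrogen path, of the paths computed.

The two rings differ in energy as well. For the products, the reaction energy in electronic energy between the separate, relaxed molecules of the two sides at ωB97M-V/def2-TZVP//B3LYP-D3(BJ)/def2-SVP in the gas phase on the substituted carbon at oxygen path, -15.4 kcal/mol, is lower than that on the substituted carbon at nitrogen path, -13.2 kcal/mol.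

What, then, separates the two transition states? One point is where each stands along its path: the transition state of the substituted carbon at oxygen path is early, and the transition state of the substituted carbon at nitrogen path is central. Another is charge, starting at O9: the charge on O9 at the transition state of the substituted carbon at nitrogen path, -0.28 e, is more positive than that at the transition state of the substituted carbon at oxygen path, -0.31 e. N2 is next, where the calculation has a charge of -0.18 e on N2 at the transition state of the substituted carbon at nitrogen path, against a charge of -0.16 e on N2 at the transition state of the substituted carbon at oxygen path. On the side of the double bond, the path that joins N2 to C6 has a charge of 0.01 e on C6 at the transition state of the substituted carbon at nitrogen path and a charge of -0.22 e on C4. The path that joins O9 to C6 has a charge of 0.07 e on C6 at the transition state of the substituted carbon at oxygen path and a charge of -0.27 e on C4.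

Last comes the comparison at the level of the geometries. The barrier in electronic energy above the separated molecules at B3LYP-D3(BJ)/def2-SVP in the gas phase on the substituted carbon at nitrogen path, 22.8 kcal/mol, is higher than that on the substituted carbon at oxygen path, 21.4 kcal/mol.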